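You ask: in `O=[C:1]=[C:2](F)F.C[Si](C)(C)O[C:6]#[C:5]C(F)(F)F>>C[Si](C)(C)O[C:6]1=[C:5](C(F)(F)F)[C:1](=O)[C:2]1(F)F`, which bonds change, how do they share the work, and how high is the climb?

Start with the bonds. C2-C6 and C1-C5 have to form, and those two new bonds close a ring. Nothing has to break outright, yet the drawing changes two multiple bonds: C2-C1 drops to a single bond, and C5-C6 goes from triple to double. The step drawn here, read from left to right, is a [2+2] cycloaddition of a ketene with an alkyne to a cyclobutenone. Partner A is `O=[C:1]=[C:2](F)F`, which bears C1 and C2, and partner B is `C[Si](C)(C)O[C:6]#[C:5]C(F)(F)F`, which bears C5 and C6.

Now look at what sits on the four reacting carbons. C1 carries the oxygen of the ketene and ends as a carbonyl carbon. C2 carries two fluorines. On the alkyne, C5 carries the trifluoromethyl group and C6 carries the oxygen of the trimethylsilyloxy group. The product holds a four-membered ring. C1 meets C5 and C2 meets C6, and the drawing leaves questions open. Do the two new bonds grow in step? Which partner gives electrons to the other? Where between the two ends does the saddle point lie?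

Take the geometry. The saddle point, with a single imaginary frequency of 162i cm-1, has C2-C6 at 3.05 Å and C1-C5 at 2.17 Å at the transition state. Those bonds finish with C2-C6 at 1.53 Å at the product end of the path and C1-C5 at 1.48 Å.

How far has each bond come in terms of bonding? Charges are IAO charges and bond orders are Wiberg bond orders in the IAO basis, at B3LYP-D3(BJ)/def2-SVP. The optimised saddle point has C2-C6 with a bond order of 0.02 at the transition state and C1-C5 with a bond order of 0.23. C2-C6 has covered 2% of the way to its product bond order, and C1-C5 has covered 22% of the way to its product bond order. At the transition state, C2-C6 is less advanced than C1-C5. What does the motion across the saddle point involve? C1-C5 makes up 89% of the stretching of the two forming bonds in the imaginary mode, and C2-C6 makes up 11% of the stretching of the two forming bonds in the imaginary mode. And the two multiple bonds of the reactants? The same structure has C2-C1 with a bond order of 1.56 at the transition state and C5-C6 with a bond order of 2.34.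

Where does all this place the saddle point between the two ends? The two forming bonds have made 12% of their change in bond order on average, and the saddle point is early.

Now the electrons. Two pairings of frontier orbitals can be compared, and the gap from the HOMO of partner A to the LUMO of partner B at B3LYP-D3(BJ)/def2-SVP, 7.2 eV, is larger than the gap from the HOMO of partner B to the LUMO of partner A at B3LYP-D3(BJ)/def2-SVP, 4.4 eV. Charge moves across at the saddle point as well: partner B has given up 0.20 e of charge at the transition state, and partner A has taken up 0.20 e of charge at the transition state.

That leaves the height of the climb. What follows is electronic energy at ωB97M-V/def2-TZVP on geometries from B3LYP-D3(BJ)/def2-SVP in the gas phase, with each barrier counted from the complex of the two partners, wherever nothing else is named. The calculation gives a 6.6 kcal/mol barrier in electronic energy above the complex of the two partners at ωB97M-V/def2-TZVP//B3LYP-D3(BJ)/def2-SVP in the gas phase. And where does the step end? The path closes with a -79.7 kcal/mol reaction energy in electronic energy between the minima at the two ends of the path at ωB97M-V/def2-TZVP//B3LYP-D3(BJ)/def2-SVP in the gas phase.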